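`O=C1CC[N+:7](=[CH2:2])[N-:9]1.C1CC1[CH:4]=[CH2:6]>>O=C1CC[N:7]2[CH2:2][C@@H:4](C3CC3)[CH2:6][N:9]12`

`O=C1CC[N+:7](=[CH2:2])[N-:9]1.C=CC[CH:4]=[CH2:6]>>C=CC[C@@H:4]1[CH2:2][N:7]2CCC(=O)[N:9]2[CH2:6]1`

One class holds both reactions shown: taken from left to right as drawn, either one is a 1,3-dipolar cycloaddition of an azomethine imine to an alkene.

Both reactions share one left-hand partner, the azomethine imine `O=C1CC[N+:7](=[CH2:2])[N-:9]1`. Its five-membered ring holds N7, N9, a carbonyl carbon and two methylene carbons. N7 carries a formal positive charge and a double bond to the exocyclic methylene carbon C2, and N9 carries a formal negative charge and is bonded to the carbonyl carbon. Beside it stands a terminal alkene, with C4 as its substituted carbon and C6 as its methylene end: `C1CC1[CH:4]=[CH2:6]` in the cyclopropyl member and `C=CC[CH:4]=[CH2:6]` in the allyl member. The right-hand side holds one bicyclic molecule, `O=C1CC[N:7]2[CH2:2][C@@H:4](C3CC3)[CH2:6][N:9]12` in the cyclopropyl member and `C=CC[C@@H:4]1[CH2:2][N:7]2CCC(=O)[N:9]2[CH2:6]1` in the allyl member. Two new bonds stand there, as C2-C4 forms and N9-C6 forms. They close a second five-membered ring of N7, C2, C4, C6 and N9, fused to the old ring at the two nitrogens. C2-N7 drops to a single bond, C4-C6 drops to a single bond, and the formal charges are gone. The one group that is changed is the group on C4: a cyclopropyl group in the cyclopropyl member, an allyl group in the allyl member. On both sides of each reaction it sits directly on C4, an atom whose bonds change.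

Neither the kind of energy nor the level changes: each number is an electronic reaction energy at B3LYP-D3(BJ)/def2-SVP; a difference of 1.0 kcal/mol or less is too close to call; above that, the lower reaction energy is the more negative or less positive one; in the solvent model no structure is relaxed again: reactants and products stand as optimised in the gas phase; both reaction energies are defined alike: the difference between the separate, relaxed molecules of the two sides, with the left-hand side subtracted.

Taken in the gas phase, the reaction energy is -41.9 kcal/mol in the cyclopropyl member's case and -43.6 kcal/mol in the allyl member's; the allyl member's reaction energy is the lower of the two, by 1.7 kcal/mol.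

In a conductor-like polarizable continuum model of acetonitrile the cyclopropyl member shows a reaction energy of -35.3 kcal/mol, the allyl member one of -37.4 kcal/mol; the two differ by 2.1 kcal/mol, with the allyl member the lower.

Run the allyl member's reaction forwards and the cyclopropyl member's backwards, on paper: the energy of that exchange is the allyl member's reaction energy less the cyclopropyl member's.

The step from the gas phase to the conductor-like model of acetonitrile changes the reaction energy of the cyclopropyl member by +6.6 kcal/mol and that of the allyl member by +6.2 kcal/mol; that takes the difference from -1.7 kcal/mol to -2.1 kcal/mol: a change of 0.4 kcal/mol.

For this class the count runs over 113 pairs, which draw on 146 reactions: one reaction energy shifts by 4.2 kcal/mol and a pair's difference by 1.0 kcal/mol (median sizes); in eight pairs out of ten the difference changes by 1.7 kcal/mol at most; for the 82 pairs that can be ranked in the gas phase, the ranking in the conductor-like model of acetonitrile is the same in 71, reversed in 1 and too close to call in 10; this pair was itself counted.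

For one more pair from the class, take the difference as it stands in the gas phase and use that value in the conductor-like model of acetonitrile: eight pairs out of ten stay within 1.7 kcal/mol; the lower member stays the lower in 71 of 82 pairs that can be ranked; one reaction energy alone shifts by 4.2 kcal/mol in the median, at least double the 1.0 kcal/mol of a difference; the accuracy of the continuum model is not what these counts test.

Held against that rule, this pair's difference changes by 0.4 kcal/mol, within the rule's 1.7 kcal/mol; the allyl member stays the lower member, in the gas phase and in the conductor-like model of acetonitrile.

How often such an estimate holds was counted on some computed cases of the class; for further cases it may hold less often.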